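`O=c1o[cH:6][cH:1][cH:8][c:7]1Cl.O=[N+]([O-])c1ccc([C:3]#[CH:2])cc1>>O=C1O[C@@H:6]2[CH:1]=[CH:8][C@@:7]1(Cl)[C:3](c1ccc([N+](=O)[O-])cc1)=[CH:2]2`

`O=c1o[cH:6][cH:1][cH:8][c:7]1Cl.CC(C)(C)[C:3]#[CH:2]>>CC(C)(C)[C:3]1=[CH:2][C@@H:6]2OC(=O)[C@@:7]1(Cl)[CH:8]=[CH:1]2`

The two reactions shown share their class: either one, taken from left to right as drawn, is a Diels-Alder reaction of a 2-pyrone with an alkyne.

Same in both: one partner on the left-hand side is the pyrone with chlorine on C7, its ring running from the carbonyl carbon through the ring oxygen to C6, C1, C8 and C7 and back. The other partner on that side is a terminal alkyne, with hydrogen on its end C2 and the varied group on C3. On the right-hand side of each reaction stands one bicyclic molecule with C6 and C7 as bridgeheads. Three two-atom bridges join them: the ring oxygen with the carbonyl carbon, C1 with C8, and C2 with C3.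

New bonds in the tert-butyl member and the 4-nitrophenyl member alike: C7-C3 and C6-C2. No bond breaks. C7-C8 drops to a single bond, C1-C6 drops to a single bond, and C8-C1 rises to a double bond. C3-C2, a triple bond on the left-hand side, is a double bond on the right-hand side.

The one change from member to member is the group on C3: 4-nitrophenyl in the 4-nitrophenyl member, tert-butyl in the tert-butyl member. On both sides it sits directly on C3, an atom whose bonds change: an alkyne carbon on the left-hand side, an alkene carbon bonded to C7 on the right-hand side. In the 4-nitrophenyl member the nitro group is further off, on the ring carbon opposite the one bonded to C3. In the tert-butyl member the carbon bonded to C3 carries three methyl groups.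

The four reaction energies are electronic energies, computed for the gas phase; reactants and products keep the structures optimised at B3LYP-D3(BJ)/def2-SVP, at whichever level their energy is computed; either member's reaction energy is a difference between the separate, relaxed molecules of the two sides: right-hand side less left-hand side; a difference of 1.0 kcal/mol or less is too close to call; above that, the lower reaction energy is the more negative or less positive one.

At B3LYP-D3(BJ)/def2-SVP the reaction energy of the 4-nitrophenyl member is -33.9 kcal/mol and that of the tert-butyl member -34.0 kcal/mol; the two differ by 0.1 kcal/mol: too close to call.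

The reaction energies at B3LYP-D3(BJ)/def2-TZVP are -26.5 kcal/mol (the 4-nitrophenyl member) and -25.2 kcal/mol (the tert-butyl member); the difference comes to 1.3 kcal/mol, and the lower value belongs to the 4-nitrophenyl member.

The difference, the tert-butyl member's reaction energy less the 4-nitrophenyl member's, is what a formal exchange would cost or give: the tert-butyl member's reaction forwards together with the 4-nitrophenyl member's backwards.

From B3LYP-D3(BJ)/def2-SVP to B3LYP-D3(BJ)/def2-TZVP, +7.4 kcal/mol is the shift of the 4-nitrophenyl member's reaction energy and +8.8 kcal/mol that of the tert-butyl member's; the difference between the two changes by 1.4 kcal/mol, from -0.1 kcal/mol to +1.3 kcal/mol.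

Within the class (533 counted pairs from 315 reactions), by size, reaction energies shift by 7.0 kcal/mol in the median and differences change by 0.5 kcal/mol; eight in ten differences change by no more than 1.0 kcal/mol; of 414 pairs with a lower member at B3LYP-D3(BJ)/def2-SVP, that member is still the lower at B3LYP-D3(BJ)/def2-TZVP in 377, the other one in none, and the call is too close in 37; this pair is one of the pairs counted for the class.

For a pair of the class that was not counted, no correction is applied: the difference at B3LYP-D3(BJ)/def2-SVP is taken over at B3LYP-D3(BJ)/def2-TZVP, and eight times out of ten that misses by 1.0 kcal/mol or less; in 377 of the 414 ranked pairs the lower member stays the same; for a single reaction energy the median shift is 7.0 kcal/mol: at least twice a difference's 0.5 kcal/mol; agreement between the two settings is counted; the accuracy of either level is a separate matter.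

Held against that rule, this pair's difference changes by 1.4 kcal/mol, outside the rule's 1.0 kcal/mol; the call is too close at B3LYP-D3(BJ)/def2-SVP; at B3LYP-D3(BJ)/def2-TZVP the lower reaction energy belongs to the 4-nitrophenyl member.

How often such an estimate holds was counted on some computed cases of the class; for further cases it may hold less often.

B3LYP-D3(BJ)/def2-TZVP puts the reaction energies too high: on the same geometries ωB97M-V/def2-TZVP gives -36.6 kcal/mol for the 4-nitrophenyl member and -35.0 kcal/mol for the tert-butyl member.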